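`C[C:1](=O)[O:5]/[C:4](C)=[CH:2]\[C:6](c1ccoc1)=[O:9]>>C[C:1](=O)[O:9]/[C:6](c1ccoc1)=[CH:2]\[C:4](C)=[O:5]`

`COC[C:6](=[O:9])/[CH:2]=[C:4](/C)[O:5][C:1](C)=O>>COC/[C:6]([O:9][C:1](C)=O)=[CH:2]/[C:4](C)=[O:5]`

As drawn, from left to right, either reaction is a 1,5-shift of an acyl group between the two oxygens of an enol ester of a 1,3-dicarbonyl compound.

The single change between the two structures is the group on C6: a 3-furyl group in the 3-furyl member, a methoxymethyl group in the methoxymethyl member. Each reactant is an enol ester. The acetyl carbon C1 is bonded to O5, and O5 to the alkene carbon C4, which also carries a methyl group. C4 is double-bonded to C2, the alkene carbon that bears one hydrogen, and C2 is joined to C6, a ketone carbon whose oxygen is O9. In both members O9-C1 forms and O5-C1 breaks. In the same step C6-C2 rises to a double bond and C4-O5 rises to a double bond, while O9-C6 drops to a single bond and C2-C4 drops to a single bond. The varied group is attached directly to C6, an atom that forms and breaks no bond itself and stands next to O9, the atom that receives the acetyl group. The 3-furyl group is a five-membered ring with one oxygen atom, bonded to C6 through a ring carbon; the methoxymethyl group is an open chain, bonded to C6 through its methylene carbon. Each product is again an enol ester: the acetyl group is bonded to O9, C6 is an alkene carbon bearing the varied group, and C4 with O5 is the carbonyl of a methyl ketone.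

All barriers here are electronic energies from one level, B3LYP-D3(BJ)/def2-SVP; gaps of 1.0 kcal/mol or less are left uncalled; for either member a barrier is the height above the reactant at its lowest located minimum; each structure is the one optimised in the gas phase, and the solvent model is laid on it by a single point.

In the gas phase one finds a barrier of 12.1 kcal/mol for the 3-furyl member and of 13.3 kcal/mol for the methoxymethyl member: the 3-furyl member has the lower one, by 1.2 kcal/mol.

The barriers in a conductor-like polarizable continuum model of acetonitrile are 12.7 kcal/mol for the 3-furyl member and 13.2 kcal/mol for the methoxymethyl member; the gap, 0.5 kcal/mol, is too close to call.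

Between the gas phase and the conductor-like model of acetonitrile the two barriers move by +0.6 kcal/mol (the 3-furyl member) and -0.1 kcal/mol (the methoxymethyl member); the gap between the two, counted as the methoxymethyl member's barrier less the 3-furyl member's, changes from +1.2 kcal/mol to +0.5 kcal/mol, by 0.7 kcal/mol.

Among 311 counted pairs that 235 reactions of the class form, by size, the median move is 0.5 kcal/mol for a barrier and 0.3 kcal/mol for a gap, and eight gaps of ten move by 0.8 kcal/mol or less; where the gap is called in the gas phase, in 175 pairs, the order holds in the conductor-like model of acetonitrile in 149, turns in none and is too close to call in 26; this pair is one of those counted.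

For a further pair of this class, the gap in the gas phase stands for the gap in the conductor-like model of acetonitrile, give or take 0.8 kcal/mol in eight cases of ten; a single barrier moves further, though by less than twice as much: 0.5 kcal/mol in the median against 0.3 kcal/mol; these numbers are on the change of medium alone, not on how true the continuum model is.

This pair's own move of the gap, 0.7 kcal/mol, lies within the 0.8 kcal/mol of eight in ten; the 3-furyl member has the lower barrier in the gas phase; in the conductor-like model of acetonitrile the two are too close to call.

How often such an estimate holds was counted on some computed cases of the class; for further cases it may hold less often.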